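A: Here is the step as drawn: `c1c(OC)c(c(cc1)OC)C(/[CH:2]=[CH:8]/c1c2ccccc2ccc1)=O.[cH:6]1[cH:4][cH:7][cH:1]o1>>c12c(cccc2)cccc1[C@@H:8]1[C@H:6]2[CH:4]=[CH:7][C@@H:1]([C@H:2]1C(c1c(OC)cccc1OC)=O)O2`. C8-C6 and C2-C1 have to form, and no bond of the drawing breaks outright.

B: What else differs between the two sides?

A: C2-C8 falls to a single bond. In the furan, C6-C4 and C7-C1 drop to single bonds, and C4-C7 turns into a double bond. In the product the ring oxygen bridges C6 and C1.

B: And the class?

A: The drawing shows a Diels-Alder reaction.

B: Which groups stand on the reacting atoms?

A: C2 carries the carbonyl group, whose other side is a benzene ring with two methoxy groups. C8 carries the naphthyl group. C6 and C1 each carry one hydrogen, and each is bonded to the ring oxygen.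

B: So the two alkene carbons bear different groups, while the two furan carbons match. Are the two new bonds equally long at the transition state?

A: C2-C1 at the transition state, 2.15 Å, is longer than C8-C6, 2.06 Å.

B: And in the product?

A: The new bonds there have C8-C6 of length 1.57 Å at the product end of the path and C2-C1 at 1.57 Å in the path's last minimum.

B: What do the bond orders say at the saddle point?

A: One note on the terms: GFN2-xTB supplied both the charges and the Wiberg bond orders. The new bonds show a C8-C6 bond order of 0.40 in the transition structure and a C2-C1 bond order of 0.34.

B: What of the bonds drawn double in the reactants?

A: The calculation yields a C2-C8 bond order of 1.37 at the saddle, a C6-C4 bond order of 1.29 and a C7-C1 bond order of 1.31. The middle bond of the furan, drawn single in the reactant, carries a C4-C7 bond order of 1.56.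

B: Which partner gives electrons?

A: The furan has given up electron density at the saddle point, and the substrate has taken up electron density at the saddle point.

B: What is the barrier?

A: For this step, counting starts at the isolated molecules, in gas-phase electronic energy. The neural network potential OrbMol v2 produced the geometries and energies. The potential was trained to match ωB97M-V/def2-TZVPD. A small network trained on similar steps at the potential's target DFT level corrected geometries and energies alike. The climb comes out as a barrier of 17.3 kcal/mol. One starting conformer lies behind the barrier.

B: And where does the step end?

A: The balance of the step is an energy change of -10.9 kcal/mol between the separated, relaxed molecules of the two sides. The carbonyl group on the alkene lies under the diene (endo), and the other approach is not told here.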